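`O=[c:9]1[o:8][c:5](-c2ccc(Cc3ccccc3)cc2)[n:7][s:3]1`

S3, N7, C5, O8 and C9 close the five-membered ring of the reactant. C9 carries the exocyclic carbonyl oxygen and sits between O8 and S3. C5 sits between O8 and N7 and carries a phenyl ring, which has a benzyl group at its para position. The reaction is `O=[c:9]1[o:8][c:5](-c2ccc(Cc3ccccc3)cc2)[n:7][s:3]1>>O=[C:9]=[O:8].c1ccc(Cc2ccc([C:5]#[N+:7][S-:3])cc2)cc1`. The step drawn here, read from left to right, is a loss of carbon dioxide from a 1,3,4-oxathiazol-2-one to a nitrile sulfide. Two ring bonds break, C5-O8 and S3-C9. The right side shows carbon dioxide, built from C9 and O8, and the nitrile sulfide `[S-:3][N+:7]#[C:5]c1ccc(Cc2ccccc2)cc1`, in which C5 and N7 are joined by a triple bond and S3 stands at the end of the chain.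

The forecaster reasoned that the whole cost of the climb would lie in stretching these two ring bonds. The forecaster argued that the phenyl ring on C5 should conjugate with the developing carbon-nitrogen triple bond and lower the barrier. The forecaster judged that rings of this kind should need sustained heating to fall apart. For the energy of the products, the forecaster reasoned that carbon dioxide would be very stable, but that the nitrile sulfide would be a high-energy, charge-separated dipole. The products were expected to lie above the reactant in electronic energy.

The level is ωB97M-V/def2-TZVP//B3LYP-D3(BJ)/def2-SVP in the gas phase and the energies are given in electronic energy, unless something else is named; a barrier is counted from the reactant at its lowest located minimum. The calculation assigns this step a barrier in electronic energy above the reactant at its lowest located minimum at ωB97M-V/def2-TZVP//B3LYP-D3(BJ)/def2-SVP in the gas phase that comes to 41.0 kcal/mol. The blind forecast of 34.0 kcal/mol for the barrier in electronic energy above the reactant at its lowest located minimum at ωB97M-V/def2-TZVP//B3LYP-D3(BJ)/def2-SVP in the gas phase lies 7.0 kcal/mol under the calculated value.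

Other kinds of energy describe the same saddle point. Zero-point energy comes next, and the step then shows a barrier in electronic energy with zero-point energy above the reactant at its lowest located minimum at ωB97M-V/def2-TZVP//B3LYP-D3(BJ)/def2-SVP in the gas phase that comes to 38.9 kcal/mol. The enthalpy of activation is the enthalpy of the transition state minus that of the reactant, with zero-point and thermal energy included in both. In enthalpy, the step has a barrier in enthalpy above the reactant at its lowest located minimum at ωB97M-V/def2-TZVP//B3LYP-D3(BJ)/def2-SVP in the gas phase that comes to 39.4 kcal/mol. Free energy brings a barrier in free energy (harmonic, 1 atm) above the reactant at its lowest located minimum at ωB97M-V/def2-TZVP//B3LYP-D3(BJ)/def2-SVP in the gas phase that comes to 37.4 kcal/mol. Treating the low modes after Grimme yields a barrier in free energy (low modes after Grimme, 1 atm) above the reactant at its lowest located minimum at ωB97M-V/def2-TZVP//B3LYP-D3(BJ)/def2-SVP in the gas phase that comes to 38.0 kcal/mol. The other standard state appears in two further values: a barrier in free energy (harmonic, 1 M) above the reactant at its lowest located minimum at ωB97M-V/def2-TZVP//B3LYP-D3(BJ)/def2-SVP in the gas phase that comes to 37.4 kcal/mol, and a barrier in free energy (low modes after Grimme, 1 M) above the reactant at its lowest located minimum at ωB97M-V/def2-TZVP//B3LYP-D3(BJ)/def2-SVP in the gas phase that comes to 38.0 kcal/mol.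

The count can also start at the minimum at the reactant end of the path, and the step then has a barrier in electronic energy above the minimum at the reactant end of the path at ωB97M-V/def2-TZVP//B3LYP-D3(BJ)/def2-SVP in the gas phase that comes to 41.0 kcal/mol.

The step leads to the two fragments. The path carries a 17.2 kcal/mol reaction energy in electronic energy between the minima at the two ends of the path at ωB97M-V/def2-TZVP//B3LYP-D3(BJ)/def2-SVP in the gas phase. The same path shows an 8.5 kcal/mol reaction energy in electronic energy between the minima at the two ends of the path at B3LYP-D3(BJ)/def2-SVP in the gas phase. The fragments show a 21.7 kcal/mol reaction energy in electronic energy between the separate, relaxed molecules of the two sides at ωB97M-V/def2-TZVP//B3LYP-D3(BJ)/def2-SVP in the gas phase. The blind forecast of 9.0 kcal/mol for the reaction energy in electronic energy between the separate, relaxed molecules of the two sides at ωB97M-V/def2-TZVP//B3LYP-D3(BJ)/def2-SVP in the gas phase lies 12.7 kcal/mol under the calculated value.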